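`C[CH:4]=[N+:5]=[N-:9].C[C:2]#[C:6]CO>>C[C@@H:4]1[N:5]=[N:9][C:2](C)=[C:6]1CO`

`c1ccc([CH:4]=[N+:5]=[N-:9])cc1.C[C:2]#[C:6]CO>>C[C:2]1=[C:6](CO)[C@H:4](c2ccccc2)[N:5]=[N:9]1`

The two reactions drawn here belong to one class: read from left to right, each is a 1,3-dipolar cycloaddition of a diazo compound to an alkyne.

The single change between the two structures is the group on C4: the methyl member carries a methyl group there, the phenyl member a phenyl ring, and C4 bears one hydrogen in each. The diazo compound is diazoethane in the methyl member and phenyldiazomethane in the phenyl member; in both, the chain C4, N5, N9 has a formal positive charge on N5 and a formal negative charge on N9. The alkyne partner is identical in the two reactions: C2 and C6 are joined by a triple bond, C2 bears a methyl group and C6 a hydroxymethyl group. In both reactions two bonds form, C4-C6 and N9-C2, and no bond breaks as drawn. C4-N5 drops to a single bond and C6-C2 drops to a double bond. The varied group stands directly on an atom that gains a bond. Each product is a neutral ring of five atoms, C4, N5, N9, C2 and C6, with a double bond between N5 and N9 and another between C2 and C6; C4 is a stereocentre, drawn with one configuration.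

Both levels use one set of geometries, optimised at B3LYP-D3(BJ)/def2-SVP; gaps of 1.0 kcal/mol or less are left uncalled; all barriers here are electronic energies in the gas phase; for either member a barrier is the height above the separated molecules. At B3LYP-D3(BJ)/def2-SVP one finds a barrier of 12.3 kcal/mol for the methyl member and of 10.4 kcal/mol for the phenyl member, a gap of 1.9 kcal/mol with the phenyl member as the lower. For the methyl member the barrier at B3LYP-D3(BJ)/def2-TZVP is 14.3 kcal/mol, for the phenyl member it is 14.3 kcal/mol; to the tenth there is no gap: too close to call. The barriers move by +2.0 kcal/mol for the methyl member and by +3.9 kcal/mol for the phenyl member between B3LYP-D3(BJ)/def2-SVP and B3LYP-D3(BJ)/def2-TZVP; taken as the phenyl member's barrier less the methyl member's, the gap is -1.9 kcal/mol at B3LYP-D3(BJ)/def2-SVP and 0.0 kcal/mol at B3LYP-D3(BJ)/def2-TZVP, a move of 1.9 kcal/mol. Taking the counted pairs of the class together, 407 pairs of 380 reactions, 2.5 kcal/mol is the median size of a barrier's move and 0.4 kcal/mol that of a gap's; eight of ten gaps move by 1.0 kcal/mol or less; among the 282 pairs with a called gap at B3LYP-D3(BJ)/def2-SVP the order is the same at B3LYP-D3(BJ)/def2-TZVP for 247, the other way round for 1 and too close to call for 34; this pair is one of those counted. As for a further pair of this class, carry the gap over from B3LYP-D3(BJ)/def2-SVP to B3LYP-D3(BJ)/def2-TZVP unchanged and allow 1.0 kcal/mol, which covers eight cases of ten; a barrier by itself moves by 2.5 kcal/mol in the median, at least twice as far as a gap (0.4 kcal/mol); these numbers leave aside how near either level comes to the truth. For this pair the gap's move is 1.9 kcal/mol: beyond the 1.0 kcal/mol that covers eight cases of ten; the order of the two is called at B3LYP-D3(BJ)/def2-SVP and too close to call at B3LYP-D3(BJ)/def2-TZVP.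

How often such an estimate holds was counted on some computed cases of the class; for further cases it may hold less often.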